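Four bonds are at stake in `C[C@@H:5]1[O:8][CH:3]=[C:7]1[N+](=O)[O-]>>C/[CH:5]=[C:7](\[N+](=O)[O-])[CH:3]=[O:8]`: O8-C5, O8-C3, C7-C5 and C3-C7. O8-C5 breaks. O8-C3 rises to a double bond, C7-C5 rises to a double bond, and C3-C7 drops to a single bond. C5, O8, C3 and C7 make up the ring of the reactant, and that ring is gone in the product.

As drawn, from left to right, this step is a four-electron ring opening of a 2H-oxete.

What has to be known before anyone quotes a height for this step? A barrier is a difference, so two things need asking: which kind of energy is meant, and where the count begins. The level is ωB97M-V/def2-TZVP//B3LYP-D3(BJ)/def2-SVP in the gas phase and the energies are given in electronic energy, unless something else is named; a barrier is counted from the reactant at its lowest located minimum.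

Start with the bare count. The saddle point lies at a barrier of 22.3 kcal/mol in electronic energy above the reactant at its lowest located minimum at ωB97M-V/def2-TZVP//B3LYP-D3(BJ)/def2-SVP in the gas phase.

A sceptic then asks what the vibrations contribute. With zero-point energy included, the step has a barrier of 20.5 kcal/mol in electronic energy with zero-point energy above the reactant at its lowest located minimum at ωB97M-V/def2-TZVP//B3LYP-D3(BJ)/def2-SVP in the gas phase. What about enthalpy? The calculation arrives at a barrier of 20.6 kcal/mol in enthalpy above the reactant at its lowest located minimum at ωB97M-V/def2-TZVP//B3LYP-D3(BJ)/def2-SVP in the gas phase. And free energy? Harmonic vibrations give a barrier of 20.1 kcal/mol in free energy (harmonic, 1 atm) above the reactant at its lowest located minimum at ωB97M-V/def2-TZVP//B3LYP-D3(BJ)/def2-SVP in the gas phase.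

Harmonic treatment is open to question for soft vibrations. In the treatment after Grimme, the entropy of each vibration lies between that of a harmonic oscillator and that of a free rotor, the softer the vibration the closer to the rotor, while zero-point energy and enthalpy stay harmonic. This treatment yields a barrier of 20.2 kcal/mol in free energy (low modes after Grimme, 1 atm) above the reactant at its lowest located minimum at ωB97M-V/def2-TZVP//B3LYP-D3(BJ)/def2-SVP in the gas phase.

Does the standard state change the count? For the harmonic case, the answer is a barrier of 20.1 kcal/mol in free energy (harmonic, 1 M) above the reactant at its lowest located minimum at ωB97M-V/def2-TZVP//B3LYP-D3(BJ)/def2-SVP in the gas phase. With the soft vibrations treated after Grimme, the step stands at a barrier of 20.2 kcal/mol in free energy (low modes after Grimme, 1 M) above the reactant at its lowest located minimum at ωB97M-V/def2-TZVP//B3LYP-D3(BJ)/def2-SVP in the gas phase.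

Now the starting point. One molecule reacts here, so there are no partners to separate. Does the path itself offer another place to begin? The step has a barrier of 22.3 kcal/mol in electronic energy above the minimum at the reactant end of the path at ωB97M-V/def2-TZVP//B3LYP-D3(BJ)/def2-SVP in the gas phase.

Where does the step lead? The path has a -21.5 kcal/mol reaction energy in electronic energy between the minima at the two ends of the path at ωB97M-V/def2-TZVP//B3LYP-D3(BJ)/def2-SVP in the gas phase. It also has a -24.8 kcal/mol reaction energy in electronic energy between the minima at the two ends of the path at B3LYP-D3(BJ)/def2-SVP in the gas phase.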